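`C/[N+:6]([CH2-:5])=[CH:3]\C#N.CC(C)(C)[C:4]#[CH:9]>>CC(C)(C)[C:4]1=[CH:9][C@H:3](C#N)[N:6](C)[CH2:5]1`

`C/[N+:6]([CH2-:5])=[CH:3]\C#N.FC(F)(F)[C:4]#[CH:9]>>C[N:6]1[CH2:5][C:4](C(F)(F)F)=[CH:9][C@H:3]1C#N`

The pair shown is made of two reactions of a single class: from left to right as drawn, a 1,3-dipolar cycloaddition of an azomethine ylide to an alkyne each time.

The single change between the two structures is the group on C4: the tert-butyl member carries a tert-butyl group there, the trifluoromethyl member a trifluoromethyl group. On the left-hand side of each reaction stand two molecules. One, common to both members, is an azomethine ylide: N6 bears a methyl group and a positive charge, is singly bonded to the negatively charged methylene carbon C5, and is doubly bonded to C3, which carries a cyano group and a hydrogen. The other is a terminal alkyne, with a triple bond between C4 and C9; C9 carries a hydrogen. On the right-hand side stands one neutral molecule, with a five-membered ring of C4, C9, C3, N6 and C5. Two bonds are new, C3-C9 and C5-C4. The triple bond C9-C4 is a double bond on the right-hand side, and the double bond to N6 is gone, with a single bond in its place. The changed group sits directly on C4, an atom whose bonds change: on the left-hand side on an alkyne carbon, on the right-hand side on a ring carbon bonded to C5 and C9.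

For both members the reaction energy is taken between the separate, relaxed molecules of the two sides, right-hand side less left-hand side; the four numbers rest on the structures optimised in the gas phase; what is compared throughout is the electronic reaction energy at B3LYP-D3(BJ)/def2-SVP; which member has the lower, that is the more negative, reaction energy is said only for differences above 1.0 kcal/mol.

In the gas phase, -72.9 kcal/mol is computed as the reaction energy of the tert-butyl member, -79.6 kcal/mol as that of the trifluoromethyl member: the trifluoromethyl member is lower in reaction energy by 6.7 kcal/mol.

The tert-butyl member's reaction energy in a conductor-like polarizable continuum model of acetonitrile amounts to -67.1 kcal/mol, the trifluoromethyl member's to -74.5 kcal/mol, so that the trifluoromethyl member lies 7.4 kcal/mol lower.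

Subtracting the tert-butyl member's reaction energy from the trifluoromethyl member's gives the energy of a formal exchange: the trifluoromethyl member's reaction forwards, the tert-butyl member's backwards.

Putting the conductor-like model of acetonitrile in place of the gas phase shifts the tert-butyl member's reaction energy by +5.8 kcal/mol and the trifluoromethyl member's by +5.1 kcal/mol; the difference reads -6.7 kcal/mol in the gas phase and -7.4 kcal/mol in the conductor-like model of acetonitrile and so changes by 0.7 kcal/mol.

In this class, where 545 pairs of 374 reactions are counted, one reaction energy shifts by 4.2 kcal/mol and a pair's difference by 0.8 kcal/mol (median sizes); in eight pairs out of ten the difference changes by 1.5 kcal/mol at most; a lower member is named in the gas phase in 468 pairs; in the conductor-like model of acetonitrile that member stays lower in 444, gives way in none, and the call is too close in 24; this pair was itself counted.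

In the case of one more pair from this class, take the difference in the conductor-like model of acetonitrile to be its value in the gas phase: within 1.5 kcal/mol of that value eight times out of ten; in 444 of the 468 ranked pairs the lower member stays the same; the 0.8 kcal/mol of a difference compares with 4.2 kcal/mol for a reaction energy on its own: at least double; what is measured is the change of medium, not the error of the continuum model.

For this pair the rule is off by 0.7 kcal/mol, a miss within the 1.5 kcal/mol that covers eight pairs in ten; the trifluoromethyl member stays the lower member, in the gas phase and in the conductor-like model of acetonitrile.

How often such an estimate holds was counted on some computed cases of the class; for further cases it may hold less often.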